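Let us put on the board what the forecaster could see, and what it could not. It saw the two drawn structures, the list of bonds that change, and the method and medium that would be used. It saw no energy, no distance and no bond order from the calculation.

The starting material is `Cn1nccn1`, a five-membered ring with three nitrogens and two carbons, and a methyl group on the middle nitrogen. With the atoms labelled it reads `Cn1[n:5][cH:6][cH:1][n:7]1`. The two ring carbons are C6 and C1, they are bonded to each other, and each bears one hydrogen. C6 is also bonded to N5, and C1 to N7. The product is `CN([N+:5]#[C-:6])[N:7]=[CH2:1]`, an open chain. Reading one drawing against the other, we find three events. C6-C1 breaks, which opens the ring. C6-H6 breaks. C1-H6 forms, so C1 ends as a methylene carbon with a double bond to N7. C6 keeps only N5 as a neighbour, now joined to it by a triple bond, and is drawn with a formal negative charge, next to a formal positive charge on N5. The reacting atoms C6, C1 and H6 make a ring of three atoms at the saddle point.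

Now the reasoning of the forecaster, kept brief. The forecaster reasoned that the conjugated ring would have to give up its special stabilization. It thought that the carbon-carbon bond inside that ring should be strong. It expected the hydrogen to be poorly held by both carbons, since it would have to cross a bond that is already stretching. The forecaster judged that the methyl group would offer no help. It also reasoned that the new multiple bonds from the nitrogens to the carbons could develop only once the carbon-carbon bond is substantially broken, so that their stabilization should arrive late. The forecaster concluded that the barrier should lie above what pericyclic reactions usually need. The forecaster assumed a product much above the reactant in energy, and it inferred that the saddle point should look like the product. It pictured a strongly stretched ring bond and a hydrogen roughly midway, which should lean toward C1.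

We turn to the geometry that the calculation gives. In the ring we start from a C6-C1 distance of 1.41 Å at the reactant end of the path and a C6-H6 distance of 1.09 Å. The saddle point shows lengths of 1.64 Å for C1-H6 and 1.12 Å for C6-H6 and 2.08 Å for C6-C1 at the transition state. For scale, the finished bond comes out as a C1-H6 distance of 1.10 Å at the product end of the path. The vibration that carries the system over the top is a single imaginary frequency of 1202i cm-1, and of the stretching of the three forming and breaking bonds in the imaginary mode, C1-H6 makes up 92%.

How far have the bonds changed at that point? A word on terms: by bond order is meant the Wiberg bond order in the IAO basis, by charge the IAO charge, at B3LYP-D3(BJ)/def2-SVP. The calculation finds that C6-C1 has made 50% of its change in bond order at the transition state, while C6-H6 has made 20% of its change in bond order. For the new bond to hydrogen, C1-H6 has made 16% of its change in bond order. On the three as a group, on average the three forming and breaking bonds stand at 28% of their change in bond order. The two carbon-nitrogen bonds appear as N5-C6 with a bond order of 1.99 and C1-N7 with a bond order of 1.86. The calculation also finds that along the path the bonds change in one stage.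

Now we need energies, and a convention for them: energies are given in electronic energy at ωB97M-V/def2-TZVP//B3LYP-D3(BJ)/def2-SVP in the gas phase, unless something else is named, and a barrier is counted from the minimum at the reactant end of the path. The calculation gives a barrier of 107.3 kcal/mol in electronic energy above the minimum at the reactant end of the path at ωB97M-V/def2-TZVP//B3LYP-D3(BJ)/def2-SVP in the gas phase. For the whole step it gives a reaction energy of 67.8 kcal/mol in electronic energy between the minima at the two ends of the path at ωB97M-V/def2-TZVP//B3LYP-D3(BJ)/def2-SVP in the gas phase.

That leaves the guesses, which we take one by one. On the height of the climb, the blind forecast of 85.0 kcal/mol for the barrier in electronic energy above the minimum at the reactant end of the path at ωB97M-V/def2-TZVP//B3LYP-D3(BJ)/def2-SVP in the gas phase came out 22.3 kcal/mol too low. On the ring bond that opens, the blind forecast of 1.95 Å for C6-C1 at the transition state came out 0.13 Å too short, which counts as a hit. On the bond that the hydrogen makes, the forecast of 1.35 Å for C1-H6 came out 0.29 Å too short. On the place of the saddle point along the path, the blind forecast that the transition state would be late does not hold: the transition state is early.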